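Could you walk me through this step, from the two drawn molecules to the ring, and tell me where its transition state lies and how high it stands?

Gladly. We start from the drawing: `CCC(=O)[N-:1][N+:2](C)=[CH2:7].C[CH:5]=[CH2:6]>>CCC(=O)[N:1]1[N:2](C)[CH2:7][CH2:6][C@@H:5]1C`

Look at the left-hand molecule, `CCC(=O)[N-:1][N+:2](C)=[CH2:7]`. N1 carries the negative charge and bears a carbonyl group, whose carbon holds an ethyl chain. N2, its neighbour, carries the positive charge and bears a methyl group, and a double bond joins it to C7, a methylene end. The three atoms N1, N2 and C7 make up the reacting chain. The other molecule, `C[CH:5]=[CH2:6]`, is an alkene with its double bond between C5 and C6. C5 bears a methyl group and one hydrogen, and C6 is a methylene end.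

As drawn, from left to right, this step is a 1,3-dipolar cycloaddition of an azomethine imine to an alkene.

Compare the two sides of the drawing: C7 ends up joined to C6 and N1 to C5, so a ring closes. The drawn product holds a five-membered ring. In that product N1 keeps its carbonyl group, N2 keeps its methyl group, and C5, with its methyl group, is the ring atom next to N1. C7-C6 and N1-C5 are the two new bonds. C7-N2 drops to a single bond, and C6-C5 drops to a single bond. The drawing shows neither charge on the right-hand side. The path followed here goes through the exo transition state, with methyl as the reference group.

That is what the drawing can tell us, and the rest needs the calculation. Energies are given in electronic energy at B3LYP-D3(BJ)/def2-SVP in the gas phase and a barrier is counted from the complex of the two partners, unless something else is named. By bond order is meant the Wiberg bond order in the IAO basis. Along the path the bonds change in one stage.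

Where does the transition state lie? The transition state comes at 42% of the stretch of the path in which the bonds change. At that place, look at C7 and C6, and at N1 and C5. Once 42% of the stretch of the path in which the bonds change lies behind, the electronic energy at B3LYP-D3(BJ)/def2-SVP in the gas phase has come to 7.7 kcal/mol above the complex of the two partners; C7-C6 measures 2.19 Å (bond order 0.36), N1-C5 measures 2.37 Å (0.24).

How high is that climb? The calculation finds a barrier that comes to 7.7 kcal/mol in electronic energy above the complex of the two partners at B3LYP-D3(BJ)/def2-SVP in the gas phase. Beside it stands a barrier that comes to 11.4 kcal/mol in electronic energy above the complex of the two partners at ωB97M-V/def2-TZVP//B3LYP-D3(BJ)/def2-SVP in the gas phase.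

And how far have the two forming bonds come at that saddle point? At the transition state the two forming bonds stand, on average, at 31% of their change in bond order; under 40% counts as early and over 60% as late, so it is early; the per cent of the stretch measures something else, the place on the way.

Go on along the path and look again at C7-C6 and N1-C5. Once 99% of the stretch of the path in which the bonds change lies behind, the electronic energy at B3LYP-D3(BJ)/def2-SVP in the gas phase has come to 29.2 kcal/mol below the complex of the two partners; C7-C6 measures 1.55 Å (bond order 0.98), N1-C5 measures 1.66 Å (0.86). The point at 99% of that stretch is not the path's end: its energy stands 11.2 kcal/mol above the minimum at the product end of the path. The calculation gives a reaction energy that comes to -40.4 kcal/mol in electronic energy between the minima at the two ends of the path at B3LYP-D3(BJ)/def2-SVP in the gas phase.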